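`C/[N+:1]([CH2-:8])=[CH:5]/C#N.C1CC1[C:4]#[CH:3]`

Let me read the drawings. One partner is the same in both reactions: `[CH2-:8]/[N+:1](C)=[CH:5]\C#N`. N1 carries a methyl group and the methylene end C8, and it is joined to C5. C5 holds a cyano group. The other partner has a triple bond between C4 and the terminal C3. In one member that partner is `[CH:3]#[C:4]C1CC1`, with a cyclopropyl group on C4. In the other it is `[CH:3]#[C:4]C#N`, with a cyano group on C4. Nothing else differs.

Two bonds form: C5-C4 and C8-C3. C4-C3 is a triple bond in the drawing and a double bond in the product, and N1-C5 goes from a double bond to a single bond. The cyclopropyl product is `C[N:1]1[CH2:8][CH:3]=[C:4](C2CC2)[C@H:5]1C#N`, the cyano product `C[N:1]1[CH2:8][CH:3]=[C:4](C#N)[C@H:5]1C#N`, and each holds a five-membered ring. The varied group sits directly on C4, an atom that gains a bond. C3 is its neighbour, and C3 gains a bond too.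

How high is the barrier with each group? What does the change do at C5-C4, the bond that ends on the varied atom? And does it reach C8-C3, at the other end of the triple bond?

I start with energies. Energies are given in electronic energy at ωB97M-V/def2-TZVP//B3LYP-D3(BJ)/def2-SVP in the gas phase, unless something else is named, and a barrier is counted from the separated molecules. I put the two members side by side. Going from the cyano member to the cyclopropyl member raises the barrier in electronic energy above the separated molecules at ωB97M-V/def2-TZVP//B3LYP-D3(BJ)/def2-SVP in the gas phase by 3.9 kcal/mol, from 0.2 kcal/mol to 4.1 kcal/mol.

Now the transition states, one bond at a time. I take C5-C4 now, the bond at the varied atom. C5-C4 at the transition state of the cyclopropyl member, 2.59 Å, is shorter than that bond at the transition state of the cyano member, 2.70 Å. Distance is one measure. I want a second. The bond orders are of Wiberg's kind, in the IAO basis, at B3LYP-D3(BJ)/def2-SVP. How far has C5-C4 come in each member? The share of its change in bond order that C5-C4 has made at the transition state of the cyclopropyl member, 19%, is larger than that at the transition state of the cyano member, 12%.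

I move on to C8-C3, the bond one atom along from the group. C8-C3 at the transition state of the cyclopropyl member, 2.28 Å, is shorter than that bond at the transition state of the cyano member, 2.33 Å. How far has it come? C8-C3 has covered 28% of the way to its product bond order at the transition state of the cyclopropyl member. C8-C3 has covered 23% of the way to its product bond order at the transition state of the cyano member.

Now I hold the two distances against each other inside each member. C5-C4 at the transition state of the cyclopropyl member, 2.59 Å, is longer than C8-C3, 2.28 Å. C8-C3 at the transition state of the cyano member, 2.33 Å, is shorter than C5-C4, 2.70 Å. Where on the path do these structures stand? The transition state is early in both members.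

Then the end of the step. The reaction energy in electronic energy between the separate, relaxed molecules of the two sides at ωB97M-V/def2-TZVP//B3LYP-D3(BJ)/def2-SVP in the gas phase for the cyclopropyl member, -76.8 kcal/mol, is higher than that for the cyano member, -78.1 kcal/mol. I return to the two barriers once more. The barrier in electronic energy above the separated molecules at B3LYP-D3(BJ)/def2-SVP in the gas phase for the cyclopropyl member, 1.3 kcal/mol, is higher than that for the cyano member, -3.2 kcal/mol.

Does the C5-C4 distance at the transition state go along with the barrier here?

In this pair the lower barrier in electronic energy above the separated molecules at ωB97M-V/def2-TZVP//B3LYP-D3(BJ)/def2-SVP in the gas phase goes with the longer C5-C4 distance at the transition state.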